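What can be read off the drawing before any number is asked for? The reactant is `C=C(C(C)=O)C(C)C`, with labels `C=[C:3]([C:4](C)=O)[CH:1](C)C`. C3 is one end of a terminal double bond whose other end is a methylene group. C3 also carries two substituents. One is the acetyl carbon C4, which bears a methyl group and the carbonyl oxygen. The other is C1, which bears two methyl groups and the hydrogen H1. The products are `C=[C:3]=[C:1](C)C` and `C[CH:4]=O`. To get there, C1-H1 breaks, C4-H1 forms, C4-C3 breaks, and C1-C3 rises to a double bond. C1, C3, C4 and H1 make up a ring of four atoms at the transition state.

What would one expect from this alone? The forecaster reasoned that a hydrogen passing across a ring of only four atoms should be costly. It thought that the carbonyl group on C4 and the two methyl groups on C1 would ease the transfer somewhat. The forecaster argued that the hydrogen is the light and mobile partner, so it expected C1-H1 to give way before C4-C3. The forecaster concluded that the transition state would be late, with the hydrogen mostly handed over. It reasoned that such staggered changes should leave a distinct second phase for the carbon-carbon cleavage, so the path would run in two stages.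

Each of these claims needs its own number. To speak of how far a bond has come, a measure must be fixed: the bond orders are of Wiberg's kind, in the IAO basis. To speak of heights, a convention is needed as well: the level is B3LYP-D3(BJ)/def2-SVP in the gas phase and the energies are given in electronic energy, unless something else is named; a barrier is counted from the minimum at the reactant end of the path.

What has to be known about the hydrogen is whether it leaves one carbon while it binds to the other. Along the path C1-H1 and C4-H1 change together. And where does the carbon-carbon bond stand in the sequence? The blind forecast that C1-H1 would change before C4-C3 along the path holds: along the path C4-C3 lags behind C1-H1.

The next thing to check is the place of the saddle point in the stretch: the transition state lies at 37% of the stretch of the path in which the bonds change. On its character, the blind forecast that the transition state would be late does not hold: judged by how far the bond changes have come, the transition state is central.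

Now a look at the molecule just past the top, where the question is what is left of the two bonds to H1 and of the bond between the acetyl carbon and C3: 51% into the stretch of the path in which the bonds change, the electronic energy at B3LYP-D3(BJ)/def2-SVP in the gas phase stands at 79.3 kcal/mol above the minimum at the reactant end of the path; C4-H1 is 1.15 Å long (bond order 0.84), C1-H1 is 2.12 Å long (0.04), C4-C3 is 1.65 Å long (0.72).

How high is the top itself? For the path's own level the answer is a barrier of 81.6 kcal/mol in electronic energy above the minimum at the reactant end of the path at B3LYP-D3(BJ)/def2-SVP in the gas phase. A second level on the same geometry yields a barrier of 86.2 kcal/mol in electronic energy above the minimum at the reactant end of the path at ωB97M-V/def2-TZVP//B3LYP-D3(BJ)/def2-SVP in the gas phase. Against the first of these, the blind forecast of 62.0 kcal/mol for the barrier in electronic energy above the minimum at the reactant end of the path at B3LYP-D3(BJ)/def2-SVP in the gas phase came out 19.6 kcal/mol too low.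

Does the cleavage make up a separate part of the path? The blind forecast that the path would run in two stages does not hold: the path runs in one stage.

What remains is the product end, where the thing to look at is the distance between the two fragments and the energy that is still stored there: 98% into the stretch of the path in which the bonds change, the electronic energy at B3LYP-D3(BJ)/def2-SVP in the gas phase stands at 58.5 kcal/mol above the minimum at the reactant end of the path; C4-H1 is 1.12 Å long (bond order 0.89), C1-H1 is 2.36 Å long (0.00), C4-C3 is 2.21 Å long (0.16).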